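The forecaster thought at once of a closed loop of shifting electron pairs. I keep that in mind and read the structure for myself. The reactant is `C=C(/C=C\C)C(N)O`, with labels `C=[C:9](/[CH:5]=[CH:3]\C)[CH:8](N)[OH:6]`. O6 carries H6 and sits on C8. C8 also carries the amino group and is joined to C9. C9 is joined to C5, and C5 is doubly bonded to C3, which bears a methyl group. The bonds that must change are given. C3-H6 forms. O6-H6 breaks. C8-C9 breaks. The products are `N[CH:8]=[O:6]` and `C=[C:9]=[CH:5][CH2:3]C`. I count the reacting atoms: H6, O6, C8, C9, C5, C3. That makes a ring of six atoms at the transition state.

Now the rest of the forecast. The forecaster reasoned that the amino group on C8 would feed the growing carbonyl group, and that this would bring the barrier down. It reasoned that turning a conjugated diene into a cumulated allene would cost energy, and that part of this cost would be felt at the saddle point. The forecaster judged hydrogen transfers of this kind with carbon-carbon cleavage to be demanding, and it expected the barrier to show that. On geometry, the forecaster pictured a fairly synchronous event. C8-C9 should be stretched beyond a normal single bond but still interacting. O6-H6 should be elongated, with the hydrogen expected roughly midway between its two partners. The forecaster reasoned that both the heavy-atom change and the hydrogen transfer would be partly advanced, so the transition state should be central.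

I turn to the calculation and start with geometry. The hydroxyl bond begins with O6-H6 measuring 0.97 Å at the reactant end of the path. The optimised saddle point has O6-H6 measuring 1.20 Å at the transition state. On this length, the forecast of 1.22 Å for O6-H6 came out 0.02 Å too long, which counts as a hit. I move to the carbon-carbon bond. It starts with C8-C9 measuring 1.54 Å at the reactant end of the path, and the saddle point shows C8-C9 measuring 2.17 Å at the transition state. The forecast of 2.10 Å for C8-C9 came out 0.07 Å too short, which counts as a hit. The new bond to carbon comes in with C3-H6 measuring 1.41 Å.

What moves in the imaginary mode? The structure has a single imaginary frequency of 1464i cm-1. Within it, of the stretching of the three forming and breaking bonds in the imaginary mode, C3-H6 makes up 50%, and of the stretching of the three forming and breaking bonds in the imaginary mode, O6-H6 makes up 49%. For the heavy atoms, of the stretching of the three forming and breaking bonds in the imaginary mode, C8-C9 makes up 1%.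

Next, how far has each bond come? A convention is needed here: the bond orders are of Wiberg's kind, in the IAO basis and the charges are IAO charges, at B3LYP-D3(BJ)/def2-SVP. Bond by bond, C3-H6 has made 41% of its change in bond order at the transition state, and O6-H6 has made 47% of its change in bond order. For the cleaving bond, C8-C9 has made 62% of its change in bond order. Over all of them, the three forming and breaking bonds have made 50% of their change in bond order on average. As for where the saddle point lies, the blind forecast that the transition state would be central holds: the transition state is central. I also note that along the path the bonds change in one stage.

Energies remain. I fix the convention: unless something else is named, an energy here is an electronic energy at M06-2X/def2-TZVP on geometries from B3LYP-D3(BJ)/def2-SVP in the gas phase, and a barrier is counted from the minimum at the reactant end of the path. The two ends of the path are separated by a 3.6 kcal/mol reaction energy in electronic energy between the minima at the two ends of the path at M06-2X/def2-TZVP//B3LYP-D3(BJ)/def2-SVP in the gas phase. How high is the climb? The geometry level itself yields a barrier in electronic energy above the minimum at the reactant end of the path at B3LYP-D3(BJ)/def2-SVP in the gas phase that comes to 40.6 kcal/mol. A second functional yields a barrier in electronic energy above the minimum at the reactant end of the path at ωB97M-V/def2-TZVP//B3LYP-D3(BJ)/def2-SVP in the gas phase that comes to 49.4 kcal/mol. The reference value is a barrier in electronic energy above the minimum at the reactant end of the path at M06-2X/def2-TZVP//B3LYP-D3(BJ)/def2-SVP in the gas phase that comes to 48.2 kcal/mol. Against that value, the blind forecast of 36.0 kcal/mol for the barrier in electronic energy above the minimum at the reactant end of the path at M06-2X/def2-TZVP//B3LYP-D3(BJ)/def2-SVP in the gas phase came out 12.2 kcal/mol too low.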